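The reaction as drawn for the cyanomethyl member is `CC/[CH:4]=[N+:8](/C)[CH2-:5].N#CC[C:3]#[CH:2]>>CC[C@H:4]1[N:8](C)[CH2:5][C:3](CC#N)=[CH:2]1`, and for the 4-pyridyl member it is `CC/[CH:4]=[N+:8](/C)[CH2-:5].c1cc([C:3]#[CH:2])ccn1>>CC[C@H:4]1[N:8](C)[CH2:5][C:3](c2ccncc2)=[CH:2]1`. In both, `CC/[CH:4]=[N+:8](/C)[CH2-:5]` carries an ethyl group on C4, a methyl group on N8 and a methylene end at C5, with formal charges on N8 and C5. The alkyne is `[CH:2]#[C:3]CC#N` in one member and `[CH:2]#[C:3]c1ccncc1` in the other. C2 bears hydrogen, and C3 bears the group that varies. In the cyanomethyl member a saturated carbon stands between C3 and the cyano group; in the 4-pyridyl member the ring is joined directly to C3. The change therefore sits on an atom that gains a bond: C5-C3 forms at C3, and C4-C2 forms at C2. The product has a five-membered ring holding N8, C4, C2, C3 and C5.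

The forecaster reasoned that a 4-pyridyl ring conjugated with the triple bond would pull the alkyne's empty orbital down and would spread the charge developing on C3. The forecaster thought that the cyano group of the other member would act only inductively across its saturated carbon. The forecaster expected the 4-pyridyl member to have the lower barrier by a clear gap.

Unless something else is named, barriers are counted from the separated molecules and given in electronic energy, in the gas phase, at ωB97M-V/def2-TZVP//B3LYP-D3(BJ)/def2-SVP. The blind forecast that the 4-pyridyl member would have the lower barrier does not hold: the barrier in electronic energy above the separated molecules at ωB97M-V/def2-TZVP//B3LYP-D3(BJ)/def2-SVP in the gas phase for the cyanomethyl member, -1.6 kcal/mol, is lower than that for the 4-pyridyl member, -0.4 kcal/mol. On the margin, the blind forecast of 3.5 kcal/mol for the gap by which the 4-pyridyl member would lie below the other, both barriers taken in electronic energy above the separated molecules at ωB97M-V/def2-TZVP//B3LYP-D3(BJ)/def2-SVP in the gas phase, came out 4.7 kcal/mol too large. In the calculation, the barrier in electronic energy above the separated molecules at ωB97M-V/def2-TZVP//B3LYP-D3(BJ)/def2-SVP in the gas phase of the 4-pyridyl member lies 1.2 kcal/mol above that of the cyanomethyl member.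

The varied group stands on C3. The bond to ask about next is C5-C3. For the progress of each bond, by bond order is meant the Wiberg bond order in the IAO basis, at B3LYP-D3(BJ)/def2-SVP. At that bond, C5-C3 at the transition state of the 4-pyridyl member, 2.71 Å, is longer than that bond at the transition state of the cyanomethyl member, 2.54 Å, and the share of its change in bond order that C5-C3 has made at the transition state of the 4-pyridyl member, 10%, is smaller than that at the transition state of the cyanomethyl member, 17%. At C2, the atom carrying hydrogen, the bond in question is C4-C2. There, C4-C2 at the transition state of the cyanomethyl member, 2.52 Å, is longer than that bond at the transition state of the 4-pyridyl member, 2.44 Å, and the share of its change in bond order that C4-C2 has made at the transition state of the cyanomethyl member, 17%, and that at the transition state of the 4-pyridyl member, 17%, are about the same.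

Within the cyanomethyl member the two new bonds can be read against each other: C4-C2 at the transition state of the cyanomethyl member, 2.52 Å, and C5-C3, 2.54 Å, are about the same, and C4-C2 and C5-C3 are about equally far along at the transition state of the cyanomethyl member. Within the 4-pyridyl member, C5-C3 at the transition state of the 4-pyridyl member, 2.71 Å, is longer than C4-C2, 2.44 Å. Along the path as a whole, the transition state is early in both members. Where the step ends, the reaction energy in electronic energy between the separate, relaxed molecules of the two sides at ωB97M-V/def2-TZVP//B3LYP-D3(BJ)/def2-SVP in the gas phase for the 4-pyridyl member, -87.4 kcal/mol, is higher than that for the cyanomethyl member, -90.0 kcal/mol. Beside these stands a second pair of barriers: the barrier in electronic energy above the separated molecules at B3LYP-D3(BJ)/def2-SVP in the gas phase for the cyanomethyl member, -4.6 kcal/mol, and that for the 4-pyridyl member, -4.4 kcal/mol, are about the same.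

And how does the C5-C3 distance at the transition state go with the barrier?

In this pair the lower barrier in electronic energy above the separated molecules at ωB97M-V/def2-TZVP//B3LYP-D3(BJ)/def2-SVP in the gas phase goes with the shorter C5-C3 distance at the transition state.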